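A: The forecaster could see only the two drawn structures, the list of bonds that change, and the method. It saw no energy, no length and no bond order. The reactant is `C=[C:6]=[C:3](O)[C:5]1(C)O[CH2:4]1`, the product `C=[C:6]1[C:3](O)=[C:5](C)O[CH2:4]1`.

B: Read the structures for me.

A: In the reactant C4 is the methylene carbon of a three-membered ring whose other members are oxygen and C5. C5 also bears a methyl group and is joined to C3, the carbon with the hydroxyl group. C3 is joined to C6, the middle carbon of the allene. In the product a five-membered ring holds oxygen, C4, C6, C3 and C5.

B: Which bonds must change for that?

A: C5-C4 breaks and C4-C6 forms. The methylene carbon moves along the chain C5, C3, C6, and at the saddle point the reacting atoms form a ring of four atoms.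

B: How did the forecaster argue toward a barrier?

A: The forecaster reasoned that opening the small ring and ending in a conjugated enol ether should make the step strongly downhill. It reasoned that the ring oxygen, the hydroxyl group and the methyl group should support C5 while the methylene carbon leaves, but it was probably mistaken about the hydroxyl group, which sits on C3, the middle carbon of the developing allyl unit, and can do little for C5. The forecaster thought that these helpers would keep the barrier from being high, though it thought that such a shift of a saturated carbon would never be cheap.

B: And the geometry?

A: The forecaster argued that a product so much more stable should mean an early transition state. It expected the old bond to be stretched somewhat beyond a normal single bond, and it expected the new bond to be still long.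

B: Then the geometry of the calculation. Where does the old bond start?

A: The optimised reactant has C5-C4 measuring 1.47 Å at the reactant end of the path. At the saddle point the structure shows C5-C4 measuring 1.89 Å at the transition state. On that bond, the forecast of 1.98 Å for C5-C4 is 0.09 Å longer than the calculated value and counts as a hit.

B: What about the new contact?

A: There the calculation finds C4-C6 measuring 2.38 Å, on its way to C4-C6 measuring 1.52 Å at the product end of the path. The blind forecast of 2.25 Å for C4-C6 at the transition state is 0.13 Å shorter than the calculated value and counts as a hit.

B: How far have the two bonds come in bond order? Say what you mean by that term.

A: A definition: by bond order is meant the Wiberg bond order in the IAO basis, by charge the IAO charge, at B3LYP-D3(BJ)/def2-SVP. By that scale C5-C4 has covered 46% of the way to its product bond order at the transition state, and C4-C6 has covered 27% of the way to its product bond order. Further, on average the two forming and breaking bonds stand at 37% of their change in bond order.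

B: Which answers where the saddle point lies on the path?

A: As to its position, the blind forecast that the transition state would be early holds: the transition state is early.

B: Do the two bonds in the chain take part?

A: The computed structure has C5-C3 with a bond order of 1.17 at the transition state and C3-C6 with a bond order of 1.59.

B: Now the energies. What is the convention?

A: For all of them, unless something else is named, an energy here is an electronic energy at ωB97M-V/def2-TZVP on geometries from B3LYP-D3(BJ)/def2-SVP in the gas phase, and a barrier is counted from the minimum at the reactant end of the path. The two ends of the path are separated by a -38.9 kcal/mol reaction energy in electronic energy between the minima at the two ends of the path at ωB97M-V/def2-TZVP//B3LYP-D3(BJ)/def2-SVP in the gas phase.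

B: How high is the climb?

A: The migration of the methylene carbon has a barrier in electronic energy above the minimum at the reactant end of the path at ωB97M-V/def2-TZVP//B3LYP-D3(BJ)/def2-SVP in the gas phase that comes to 52.4 kcal/mol.

B: How does that compare?

A: For the height, the blind forecast of 30.0 kcal/mol for the barrier in electronic energy above the minimum at the reactant end of the path at ωB97M-V/def2-TZVP//B3LYP-D3(BJ)/def2-SVP in the gas phase lies 22.4 kcal/mol under the calculated value.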